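`CN(C)C(=O)[C@H:6]1[CH:5]=[CH:1][CH:8]=[CH:2]1`

A: Two bonds to hydrogen carry this step. H6-C6 breaks and H6-C2 forms, and H6 stays on the ring throughout. The reactant is `CN(C)C(=O)C1C=CC=C1`, with labels `CN(C)C(=O)[C@H:6]1[CH:5]=[CH:1][CH:8]=[CH:2]1`.

B: Where does H6 start, and what else sits on that carbon?

A: It starts on C6, the ring carbon that bears the dimethylamide group. C6 is joined to C5 and to C2. H6 moves to the neighbour C2, giving `CN(C)C(=O)C1=CC=CC1`.

B: Then the double bonds have to be redrawn too.

A: Yes. C6-C5 rises to a double bond and C5-C1 drops to a single bond. C1-C8 rises to a double bond and C8-C2 drops to a single bond. The five-membered carbon ring itself is kept, and C2 becomes its methylene carbon.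

B: And the saddle point?

A: The calculation classes its amide carbonyl as s-trans to the reacting double bond beside it. The saddle point and the minima on both sides were optimised at B3LYP-D3(BJ)/def2-SVP in the gas phase. Two further levels were then applied as single points on those structures.

B: Then I have questions. How high is the climb for moving H6 across? What does each of the other levels make of it? What energy does the step release or cost at each? Before any figure, give me the convention.

A: Throughout, energies are given in electronic energy at B3LYP-D3(BJ)/def2-SVP in the gas phase, unless something else is named, and a barrier is counted from the reactant at its lowest located minimum.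

B: The barriers, then, beginning with the level of the geometries.

A: Computed side by side, on the geometries optimised at B3LYP-D3(BJ)/def2-SVP, the saddle point's and those of the minima on both sides, the barrier in electronic energy above the reactant at its lowest located minimum in the gas phase comes to 23.3 kcal/mol at B3LYP-D3(BJ)/def2-SVP, 24.1 kcal/mol at B3LYP/6-31G(d) and 24.3 kcal/mol at ωB97X-D/6-311+G(d,p).

B: Now the reaction energies, in the same order.

A: For the geometries' own level the calculation finds a reaction energy of -4.5 kcal/mol in electronic energy between the separate, relaxed molecules of the two sides at B3LYP-D3(BJ)/def2-SVP in the gas phase. Next stands a reaction energy of -6.2 kcal/mol in electronic energy between the separate, relaxed molecules of the two sides at B3LYP/6-31G(d)//B3LYP-D3(BJ)/def2-SVP in the gas phase. The third level yields a reaction energy of -3.5 kcal/mol in electronic energy between the separate, relaxed molecules of the two sides at ωB97X-D/6-311+G(d,p)//B3LYP-D3(BJ)/def2-SVP in the gas phase.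

B: Which shift of the barrier against the geometries' own level has been worked out?

A: One of them: going from B3LYP-D3(BJ)/def2-SVP to B3LYP/6-31G(d)//B3LYP-D3(BJ)/def2-SVP, in electronic energy in the gas phase, moves the barrier, counted from the reactant at its lowest located minimum, by 0.8 kcal/mol, which counts as about the same.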